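`C=CC[N+:9](=[CH2:3])[O-:2].C1CC1[CH:8]=[CH2:5]>>C=CC[N:9]1[CH2:3][CH2:5][C@H:8](C2CC2)[O:2]1`

`C=CC[N+:9](=[CH2:3])[O-:2].FC(F)(F)[CH:8]=[CH2:5]>>C=CC[N:9]1[CH2:3][CH2:5][C@H:8](C(F)(F)F)[O:2]1`

Read from left to right, both reactions drawn here are of one class: each is a 1,3-dipolar cycloaddition of a nitrone to an alkene.

One group separates the two reactions: C8 of the alkene bears a cyclopropyl group in the cyclopropyl member and a trifluoromethyl group in the trifluoromethyl member. Both members share one nitrone, in which N9 carries a formal positive charge, a double bond to the methylene carbon C3, a single bond to O2 and an allyl group, while O2 carries a formal negative charge. The allyl group takes no part in the bond changes as drawn. The partner in each member is a terminal alkene, with C5 as its methylene end and C8 as its substituted carbon. Two bonds form in each reaction: C3-C5 joins the two methylene carbons, and O2-C8 joins the oxygen to the substituted alkene carbon. C3-N9 drops to a single bond, C5-C8 drops to a single bond, and no bond breaks as drawn. The varied group sits directly on a reacting atom, C8, which receives the new bond to O2. Each product is an uncharged, saturated five-membered ring of O2, N9, C3, C5 and C8.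

For either member a barrier is the height above the separated molecules; no structure is optimised anew for either level: the geometries are those of B3LYP-D3(BJ)/def2-SVP; at 1.0 kcal/mol or less a gap counts as too close to call; the barriers are told in electronic energy, in the gas phase. At B3LYP-D3(BJ)/def2-SVP, the cyclopropyl member has a barrier of 6.4 kcal/mol and the trifluoromethyl member one of 3.2 kcal/mol; the gap is 3.2 kcal/mol, and the lower barrier is the trifluoromethyl member's. The barriers at ωB97M-V/def2-TZVP are 11.5 kcal/mol for the cyclopropyl member and 8.8 kcal/mol for the trifluoromethyl member; between the two lies a gap of 2.7 kcal/mol, the trifluoromethyl member being the lower. With the change of level the cyclopropyl member's barrier moves by +5.1 kcal/mol and the trifluoromethyl member's by +5.6 kcal/mol; the gap, the trifluoromethyl member's barrier less the cyclopropyl member's, goes from -3.2 kcal/mol to -2.7 kcal/mol: a move of 0.5 kcal/mol. For the 153 pairs counted in this class, which 197 reactions make up, the sizes of the moves have these medians: 5.3 kcal/mol for a barrier, 0.6 kcal/mol for a gap; for eight of ten gaps the move is 1.2 kcal/mol or less; of the 94 pairs whose gap is called at B3LYP-D3(BJ)/def2-SVP, the order is kept at ωB97M-V/def2-TZVP by 70, turned round by none and too close to call for 24; this pair is one of those counted. With a further pair of the class in view, take the gap at B3LYP-D3(BJ)/def2-SVP as the estimate of the gap at ωB97M-V/def2-TZVP, usually to within 1.2 kcal/mol; a barrier by itself moves by 5.3 kcal/mol in the median, at least twice as far as a gap (0.6 kcal/mol); how true either level is lies outside these numbers. This pair's gap moves by 0.5 kcal/mol, within the 1.2 kcal/mol that eight of ten keep; the order of the two holds, with the trifluoromethyl member the lower at B3LYP-D3(BJ)/def2-SVP as at ωB97M-V/def2-TZVP.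

How often such an estimate holds was counted on some computed cases of the class; for further cases it may hold less often.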